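Bonds to make and break in `[Cl:1][C:2][Cl:6].O=C(C[C:5]#[CH:3])C(F)(F)F>>O=C(C[C:5]1=[CH:3][C@@:2]1([Cl:1])[Cl:6])C(F)(F)F`: the two to make are C2-C3 and C2-C5, and the list of bonds to break is empty. The step drawn here, read from left to right, is an addition of a singlet carbene to an alkyne (a cyclopropene forms).

Note to self on the left side. `[Cl:1][C:2][Cl:6]` is a single carbon, C2, carrying two chlorines, Cl1 and Cl6, and nothing else: two bonds at C2, no hydrogen, no formal charge. Both chlorines stay on C2 from left to right. The partner `[CH:3]#[C:5]CC(=O)C(F)(F)F` is a terminal alkyne. C3 is the alkyne end and carries a hydrogen; C5 is the inner alkyne carbon and carries a methylene group, which has no label. That methylene links C5 to a ketone carbonyl, and the carbonyl carbon bears a trifluoromethyl group. The chain from the methylene out to the three fluorines has no labelled atoms, and it appears unaltered on the right side of the drawing. The two alkyne carbons are the only atoms of this partner that take a new bond, and C2 is the atom at the other end of both.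

Right side, `O=C(C[C:5]1=[CH:3][C:2]1([Cl:1])[Cl:6])C(F)(F)F`: what is new is a three-membered ring made of C2, C3 and C5. C3-C5 drops from a triple to a double bond, and that double bond lies inside the ring. C2 now has four bonds, two to ring carbons and two to chlorine. C3 keeps its hydrogen and C5 its methylene side chain.

Barriers from the complex of the two partners, in electronic energy, in the gas phase, on geometries optimised at B3LYP-D3(BJ)/def2-SVP. At B3LYP-D3(BJ)/def2-SVP the saddle point lies 2.4 kcal/mol below the separated molecules and above the complex to which they first bind, 6.9 kcal/mol below them: the barriers here count from that complex. Keep basis-set superposition in mind: with a double-zeta basis, partners that sit close use each other's basis functions, so the complex and the saddle point both come out a few kcal/mol too low relative to the separated molecules. The barrier of this step: 4.5 kcal/mol at B3LYP-D3(BJ)/def2-SVP; 8.6 kcal/mol at ωB97M-V/def2-TZVP; the move, +4.1 kcal/mol. Its class, 111 steps computed alike, has a median of +3.5 kcal/mol for that change, with eight of ten from +2.4 kcal/mol to +5.5 kcal/mol: this step lies inside that span. For a next step of this class computed alike: add the class's median to the barrier at B3LYP-D3(BJ)/def2-SVP and allow for 2.0 kcal/mol: in eight of ten or more of these steps the sum lay that near the barrier at ωB97M-V/def2-TZVP. For this step the sum is 8.0 kcal/mol and the barrier at ωB97M-V/def2-TZVP 8.6 kcal/mol: 0.6 kcal/mol apart, within the allowance; without the median added the miss is 4.1 kcal/mol; this step is itself among the 111 steps counted.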